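`[CH3:5][OH:1].C[C@H](Br)[CH:3]=[O:2]`

Let us begin with what is drawn on the board. In the first molecule, C5 carries three hydrogens, H5 among them, and the hydroxyl oxygen O1, whose hydrogen is H1. In the second molecule, C3 is the carbonyl carbon, double-bonded to O2 and carrying one hydrogen. The carbon next to C3 bears a bromine and a methyl group, and none of its own bonds stands among those that change. Here is the step as drawn: `[CH3:5][OH:1].C[C@H](Br)[CH:3]=[O:2]>>[CH2:5]=[O:1].C[C@H](Br)[CH2:3][OH:2]`.

The step drawn here, read from left to right, is an uncatalysed transfer of two hydrogens from an alcohol to a carbonyl group.

Two bonds form, H5-C3 and H1-O2, and two break, H5-C5 and O1-H1. C5-O1 rises to a double bond, and C3-O2 drops to a single bond.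

The forecaster reasoned that the hydride motion between C5 and C3 would set the cost. The forecaster argued that the bromine should make C3 more electrophilic and should pull the barrier down, but it thought methanol a poor hydride donor. The forecaster expected the proton shift between the two oxygens to be cheaper than the hydride shift, so it reasoned that O1-H1 would loosen before H5-C5. The step should be roughly thermoneutral, so the transition state should lie midway. The forecaster expected a single stage with one transition state.

Before we walk along the path, we fix our conventions: energies are given in electronic energy at B3LYP-D3(BJ)/def2-SVP in the gas phase, unless something else is named, and a barrier is counted from the complex of the two partners. Charges are IAO charges and bond orders are Wiberg bond orders in the IAO basis.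

We now put our eyes on H5 and H1. At 23% of the stretch of the path in which the bonds change the electronic energy at B3LYP-D3(BJ)/def2-SVP in the gas phase is 19.2 kcal/mol above the complex of the two partners, with H5-C3 at 1.70 Å (bond order 0.11), H1-O2 at 1.51 Å (0.14), H5-C5 at 1.12 Å (0.83), O1-H1 at 0.98 Å (0.73).

Where does the transition state lie? The transition state comes at 48% of the stretch of the path in which the bonds change. The blind forecast that the transition state would be central holds: the four forming and breaking bonds have made 49% of their change in bond order at the transition state, on average: by that measure (under 40% early, over 60% late) it is central; where it lies on the way, in per cent of the stretch, is another measure.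

What do the four bonds look like at that point? At 48% of the stretch of the path in which the bonds change the electronic energy at B3LYP-D3(BJ)/def2-SVP in the gas phase is 31.8 kcal/mol above the complex of the two partners, with H5-C3 at 1.33 Å (bond order 0.47), H1-O2 at 1.20 Å (0.43), H5-C5 at 1.34 Å (0.46), O1-H1 at 1.18 Å (0.45).

How high is the climb? The calculation puts it at a barrier of 35.7 kcal/mol in electronic energy above the complex of the two partners at ωB97M-V/def2-TZVP//B3LYP-D3(BJ)/def2-SVP in the gas phase. For the path itself we have a barrier of 31.8 kcal/mol in electronic energy above the complex of the two partners at B3LYP-D3(BJ)/def2-SVP in the gas phase. The blind forecast of 34.0 kcal/mol for the barrier in electronic energy above the complex of the two partners at B3LYP-D3(BJ)/def2-SVP in the gas phase came out 2.2 kcal/mol too high.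

Do the bonds change together or one after the other? The blind forecast that O1-H1 would change before H5-C5 along the path does not hold: along the path H5-C5 and O1-H1 change together. At the transition state, H5-C3, H1-O2, H5-C5 and O1-H1 are about equally far along.

Where do H5-C5 and O1-H1 each stand in that stretch? H5-C5 reaches half of its change at 47% of the stretch of the path in which the bonds change, and O1-H1 reaches half of its change at 48% of that stretch.

How many stages does the path have? The blind forecast that the path would run in one stage holds: the path has a single stage.

Now we look at the former H5 on C3 and the former H1 on O2. At 100% of the stretch of the path in which the bonds change the electronic energy at B3LYP-D3(BJ)/def2-SVP in the gas phase is 12.2 kcal/mol above the complex of the two partners, with H5-C3 at 1.11 Å (bond order 0.89), H1-O2 at 0.98 Å (0.78), H5-C5 at 1.96 Å (0.05), O1-H1 at 1.72 Å (0.08).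

At 100% of that stretch the path is not yet at its end: the energy there lies 7.4 kcal/mol above the minimum at the product end of the path. The step has a 4.8 kcal/mol reaction energy in electronic energy between the minima at the two ends of the path at B3LYP-D3(BJ)/def2-SVP in the gas phase.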